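The bonds to be made and unmade are read by their atom labels from `c1ccc([CH:9]=[N+:2]=[N-:4])cc1.C1[CH:1]=[CH:8]1>>c1ccc([C@@H:9]2[N:2]=[N:4][C@@H:8]3C[C@H:1]23)cc1`. The step drawn here, read from left to right, is a 1,3-dipolar cycloaddition of a diazo compound to an alkene. C9-C1 and N4-C8 are the two new bonds of the product side. C9-N2 drops to a single bond, and C1-C8 drops to a single bond; neither pair of atoms comes apart. The left side holds phenyldiazomethane and cyclopropene. In phenyldiazomethane, C9 carries a phenyl group and one hydrogen and is doubly bonded to N2, which bears a formal positive charge and is doubly bonded to the terminal N4, with its formal negative charge. In cyclopropene, C1 and C8 are the two doubly bonded ring carbons, each with one hydrogen, and both are joined to a methylene carbon that completes the three-membered ring. The right side holds one bicyclic molecule with no formal charges. Its five-membered ring runs through C9, N2, N4, C8 and C1, with a nitrogen-nitrogen double bond between N2 and N4, and it shares C1-C8 with the three-membered ring. C9 now carries the phenyl group, one hydrogen, N2 and C1. The drawing fixes the configuration at C9, C8 and C1. Electronic energies in the gas phase are used throughout; by reaction energy is meant the difference between the separate, relaxed molecules of the two sides; both levels are run on one set of geometries, from B3LYP-D3(BJ)/def2-SVP. From B3LYP/def2-SVP to B3LYP-D3(BJ)/def2-SVP this step's reaction energy goes from -48.0 kcal/mol to -54.7 kcal/mol; that is a shift of -6.7 kcal/mol. In this class, with 719 steps counted, the median shift is -7.8 kcal/mol, with eight of ten between -9.7 kcal/mol and -6.3 kcal/mol; this step, one of those counted, lies inside that span. With a further step of this class in hand, take 7.8 kcal/mol off the value at B3LYP/def2-SVP, and the result estimates that step's reaction energy at B3LYP-D3(BJ)/def2-SVP, give or take 1.9 kcal/mol (how far that span reaches from its median); such a margin covers the move from one level to the other and says nothing of the error left at the second. Applied to this step, the rule turns -48.0 kcal/mol into -55.8 kcal/mol (less 7.8 kcal/mol); the calculation at B3LYP-D3(BJ)/def2-SVP has -54.7 kcal/mol; the difference, 1.1 kcal/mol, is inside the margin.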